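The question: for the step `c1coc([C:5](COC/[CH:6]=[CH:7]/[CH:8]=[CH2:3])=[CH2:4])c1>>c1coc([C@@:5]23COC[C@@H:6]2[CH:7]=[CH:8][CH2:3][CH2:4]3)c1`, how high is the barrier at each level of theory applied to the structures of a single optimisation, and how far does each level stand from the level of that optimisation?

Start with the structures as drawn. C5 carries the furan ring and is double-bonded to C4, a terminal methylene group. Its third neighbour is a methylene group, which leads through the ether oxygen and a second methylene group to C6. C6 is double-bonded to C7, C7 is singly bonded to C8, and C8 is double-bonded to C3, a second terminal methylene group. The furan ring thus sits directly on a reacting atom, and the oxygen-containing chain ties C5 to C6.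

Two bonds form, C3-C4 and C6-C5. C7-C8 rises to a double bond, while C3-C8, C7-C6 and C4-C5 each drop to a single bond. The product `[CH:8]1=[CH:7][C@H:6]2COC[C@@:5]2(c2ccco2)[CH2:4][CH2:3]1` holds a six-membered carbon ring and a five-membered ring containing the oxygen, and these two rings share C5-C6. As drawn, from left to right, this step is an intramolecular Diels-Alder reaction. At the saddle point, the ring fusion is cis.

The saddle point and the minima on both sides were optimised at B3LYP-D3(BJ)/def2-SVP in the gas phase, and every other level below is a single point on those structures. Three matters stay open. How high is the barrier at the level of the optimisation? What does the dispersion term do to it? What do a change of basis set and a change of functional do?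

Unless something else is named, an energy here is an electronic energy at B3LYP-D3(BJ)/def2-SVP in the gas phase, and a barrier is counted from the reactant at its lowest located minimum. For this ring closure, the calculation finds a barrier of 19.9 kcal/mol in electronic energy above the reactant at its lowest located minimum at B3LYP-D3(BJ)/def2-SVP in the gas phase. The step comes with a reaction energy in electronic energy between the separate, relaxed molecules of the two sides at B3LYP-D3(BJ)/def2-SVP in the gas phase that comes to -31.3 kcal/mol.

Now keep the functional and the basis set and take the dispersion term away. The same ring closure then has a barrier of 26.2 kcal/mol in electronic energy above the reactant at its lowest located minimum at B3LYP/def2-SVP//B3LYP-D3(BJ)/def2-SVP in the gas phase. The two sides are separated by a reaction energy in electronic energy between the separate, relaxed molecules of the two sides at B3LYP/def2-SVP//B3LYP-D3(BJ)/def2-SVP in the gas phase that comes to -26.1 kcal/mol. At B3LYP-D3(BJ)/def2-SVP, in electronic energy, the D3(BJ) dispersion term lowers the barrier, counted from the reactant at its lowest located minimum, by 6.3 kcal/mol.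

Next, restore the dispersion term and exchange the basis set. The ring closure now has a barrier of 19.7 kcal/mol in electronic energy above the reactant at its lowest located minimum at B3LYP-D3(BJ)/6-31G(d)//B3LYP-D3(BJ)/def2-SVP in the gas phase. Its two sides are separated by a reaction energy in electronic energy between the separate, relaxed molecules of the two sides at B3LYP-D3(BJ)/6-31G(d)//B3LYP-D3(BJ)/def2-SVP in the gas phase that comes to -31.1 kcal/mol. Going from B3LYP-D3(BJ)/def2-SVP to B3LYP-D3(BJ)/6-31G(d)//B3LYP-D3(BJ)/def2-SVP, in electronic energy in the gas phase, moves the barrier, counted from the reactant at its lowest located minimum, by 0.2 kcal/mol, which counts as about the same.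

The last change is to another functional on that second basis set. Here the calculation arrives at a barrier of 22.3 kcal/mol in electronic energy above the reactant at its lowest located minimum at M06-2X/6-31G(d)//B3LYP-D3(BJ)/def2-SVP in the gas phase. For the two sides it yields a reaction energy in electronic energy between the separate, relaxed molecules of the two sides at M06-2X/6-31G(d)//B3LYP-D3(BJ)/def2-SVP in the gas phase that comes to -37.7 kcal/mol. Going from B3LYP-D3(BJ)/def2-SVP to M06-2X/6-31G(d)//B3LYP-D3(BJ)/def2-SVP, in electronic energy in the gas phase, raises the barrier, counted from the reactant at its lowest located minimum, by 2.4 kcal/mol.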